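`[NH:4]=[NH:6].FC(F)(F)c1cccc(C[C:1]#[CH:5])c1`

H4-C5 and H6-C1 are the two bonds to be made and H4-N4 and N6-H6 the two to be broken, all in the same step, while C5-C1 goes from a triple bond to a double bond as drawn and N4-N6 from a double bond to a triple bond. The molecule that supplies both transferred hydrogen atoms is diimide, `[NH:4]=[NH:6]`: two nitrogen atoms, N4 and N6, each carrying a single hydrogen, and nothing else. The other reactant, `[CH:5]#[C:1]Cc1cccc(C(F)(F)F)c1`, is a terminal alkyne attached to a benzene ring. Its triple bond joins C1 and C5. C5 is the end of the chain and carries one hydrogen of its own, which takes no part in the change. C1 is the inner alkyne carbon; it carries a methylene group, and this methylene group links it to the ring. The ring has six carbon atoms and two substituents, the methylene group and a trifluoromethyl group, which stand meta to each other, with one ring carbon between them. Two products leave the step. The organic one, `[CH2:5]=[CH:1]Cc1cccc(C(F)(F)F)c1`, is a benzene ring with an allyl group: C1 now bears one hydrogen beside the methylene group, and C5 is a methylene end with two hydrogens. The methylene group stays on C1 and the trifluoromethyl group stays on its ring carbon, so the two ring substituents stand meta to each other in the product as they do in the alkyne. The other product, `[N:4]#[N:6]`, is dinitrogen, with N4 and N6 as its two atoms and neither hydrogen left on them.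

A card of this reaction's class is counted over 43 reactions that we have computed ourselves, each with a path that joins its two ends; each is, as drawn, a diimide reduction of an alkyne; all of them pair diimide in its cis form with ethyne or another terminal alkyne. A barrier counts from the separated molecules; all energies are electronic, at ωB97M-V/def2-TZVP//B3LYP-D3(BJ)/def2-SVP in the gas phase. On the card the middle eight tenths of the barriers run from 2.1 kcal/mol to 3.9 kcal/mol, around a median of 3.4 kcal/mol. The card's test on itself: each member is left out in turn and given the median of the others; the mean absolute error is 0.6 kcal/mol, and 95% of the estimates lie within two kcal/mol. For this reaction the estimate, the median of the other members, is 3.4 kcal/mol. Its calculated barrier is 3.8 kcal/mol. This barrier lies at the upper edge of the span in which eight of ten of the card's barriers lie. The estimate came out 0.4 kcal/mol too low, a miss about as large as the card's mean error of 0.6 kcal/mol. At the saddle point, for H4-C5 the card's middle eight tenths run from 1.67 Å to 1.75 Å, the card's estimate is 1.72 Å, the calculated length 1.72 Å; for H6-C1 the card's middle eight tenths run from 1.72 Å to 1.78 Å, the card's estimate is 1.75 Å, the calculated length 1.74 Å; for H4-N4 the card's middle eight tenths run from 1.11 Å to 1.13 Å, the card's estimate is 1.11 Å, the calculated length 1.11 Å; for N6-H6 the card's middle eight tenths run from 1.10 Å to 1.11 Å, the card's estimate is 1.11 Å, the calculated length 1.11 Å. The saddle point is early, judged by how far the bond changes have come.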